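The place to begin is the frontier orbitals of the two molecules, and partner A is `C[C:2]#[N+:4][O-:7]`, which bears C2, N4 and O7, and partner B is `C[CH:5]=[S:8]`, which bears C5 and S8. For partner A, the calculation places the HOMO of partner A at -6.8 eV at B3LYP-D3(BJ)/def2-SVP and the LUMO of partner A at 0.8 eV at B3LYP-D3(BJ)/def2-SVP. Partner B has the HOMO of partner B at -6.0 eV at B3LYP-D3(BJ)/def2-SVP and the LUMO of partner B at -2.1 eV at B3LYP-D3(BJ)/def2-SVP. Which filled orbital lies closer to which empty one? The gap from the HOMO of partner B to the LUMO of partner A at B3LYP-D3(BJ)/def2-SVP, 6.8 eV, is larger than the gap from the HOMO of partner A to the LUMO of partner B at B3LYP-D3(BJ)/def2-SVP, 4.7 eV. That pairing of orbitals leaves open what the atoms do, and for that the drawn structures are needed.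

The step as drawn is `C[C:2]#[N+:4][O-:7].C[CH:5]=[S:8]>>C[C:2]1=[N:4][O:7][C@@H:5](C)[S:8]1`. As drawn, from left to right, this step is a 1,3-dipolar cycloaddition of a nitrile oxide to a thiocarbonyl group.

Reading the drawing atom by atom, two bonds form: C2-S8 and O7-C5. They close a five-membered ring made up of C2, N4, O7, C5 and S8. S8-C5 drops to a single bond, and C2-N4 ends as a double bond in the ring. Methyl groups sit on C2 and C5, and C5 also carries one hydrogen. Two questions arise from this drawing. How far has each new bond come at the transition state, and does either one stand apart from the other?

At the transition state the reacting atoms form a ring of five atoms, with 2.48 Å for C2-S8 and 2.27 Å for O7-C5 at the transition state. The product has C2-S8 measuring 1.78 Å at the product end of the path and O7-C5 measuring 1.43 Å. To put the progress of each bond on one scale, bond orders are Wiberg bond orders in the IAO basis and charges are IAO charges, at B3LYP-D3(BJ)/def2-SVP. The new bonds show a bond order of 0.26 for C2-S8 at the transition state and a bond order of 0.24 for O7-C5. The bonds already present in the partners carry a bond order of 2.18 for C2-N4, a bond order of 1.63 for S8-C5 and a bond order of 1.39 for N4-O7. Measured as progress, on average the two forming bonds stand at 25% of their change in bond order, and at the transition state, O7-C5 and C2-S8 are about equally far along. This is an early transition state, and the path has a single stage. The saddle point has a single imaginary frequency of 311i cm-1, and C2-S8 makes up 50% of the stretching of the two forming bonds in the imaginary mode.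

Which partner gives electrons on the way to this structure? Here partner A has given up 0.06 e of charge at the transition state, and partner B has taken up 0.06 e of charge at the transition state.

The next question concerns energy: what does it cost to bend each partner into its shape at the saddle point? For all the energies from here on, what follows is electronic energy with zero-point energy at ωB97M-V/def2-TZVP on geometries from B3LYP-D3(BJ)/def2-SVP in the gas phase wherever nothing else is named, with each barrier counted from the complex of the two partners. On the cost of bending, the electronic distortion energy of partner B at B3LYP-D3(BJ)/def2-SVP in the gas phase, 2.5 kcal/mol, is smaller than that of partner A, 12.7 kcal/mol. Set against that cost is an electronic interaction energy of -15.8 kcal/mol between the two distorted partners at the transition state at B3LYP-D3(BJ)/def2-SVP in the gas phase.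

How high is the climb to the saddle point? The calculation gives a barrier of 8.1 kcal/mol in electronic energy with zero-point energy above the complex of the two partners at ωB97M-V/def2-TZVP//B3LYP-D3(BJ)/def2-SVP in the gas phase. And where does the step end? The ring closes with a -40.5 kcal/mol reaction energy in electronic energy with zero-point energy between the minima at the two ends of the path at ωB97M-V/def2-TZVP//B3LYP-D3(BJ)/def2-SVP in the gas phase.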